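On seeing the structures, the forecaster thought of an alkyl group moving between the two ends of a three-atom chain. The drawn reaction is `[H]/N=[N:6]/C=[C:8](/N)[CH:5](C)C>>C[CH:5](C)[N:6]([NH-])C=[C:8]=[NH2+]`. In the reactant `[H]/N=[N:6]/C=[C:8](/N)[CH:5](C)C` the isopropyl carbon C5 is bonded to C8, the carbon that also carries the amino group. One carbon atom separates C8 from the diazene nitrogen N6. In the product `C[CH:5](C)[N:6]([NH-])C=[C:8]=[NH2+]` the same isopropyl carbon is bonded to N6. Two bonds change: C5-C8 breaks and C5-N6 forms. The reacting atoms make up a ring of four atoms at the transition state.

The forecaster pictured C5 bridging the chain and partly bonded to both ends. It reasoned that the migrating carbon could not bond well to both ends at once, so that bond breaking would have to proceed before the new bond gave anything back. The forecaster argued that the product would carry separated charges with nothing around it to steady them, and that it would therefore lie above the reactant in energy. The amino group and the diazene unit were expected to soften the cost only in part. From the position of the product the forecaster inferred that the transition state should look like the product. The carbon-carbon bond was expected to be stretched, and the carbon-nitrogen bond was expected to be some way toward closing.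

The geometry comes before the energy. The calculation starts from a C5-C8 distance of 1.52 Å at the reactant end of the path and ends with a C5-N6 distance of 1.51 Å at the product end of the path. At the saddle point it gives 2.21 Å for C5-N6 and 2.46 Å for C5-C8 at the transition state. For the electronic description, charges are IAO charges and bond orders are Wiberg bond orders in the IAO basis, at B3LYP-D3(BJ)/def2-SVP. The calculation gives C5-C8 with a bond order of 0.35 at the transition state and C5-N6 with a bond order of 0.31. In terms of progress, C5-C8 stands at 67% of its change in bond order, while C5-N6 stands at 35% of its change in bond order. On the course of the step, the path runs in one stage, and along the path C5-N6 lags behind C5-C8. The charge on the carbon that gives up the isopropyl group goes from 0.16 e on C8 at the reactant end of the path to -0.12 e on C8 at the transition state.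

The question of height remains. As to convention, what follows is electronic energy at ωB97M-V/def2-TZVP on geometries from B3LYP-D3(BJ)/def2-SVP in the gas phase wherever nothing else is named, with each barrier counted from the minimum at the reactant end of the path. The calculation gives a barrier of 92.6 kcal/mol in electronic energy above the minimum at the reactant end of the path at ωB97M-V/def2-TZVP//B3LYP-D3(BJ)/def2-SVP in the gas phase. For the step as a whole it gives a reaction energy of 44.2 kcal/mol in electronic energy between the minima at the two ends of the path at ωB97M-V/def2-TZVP//B3LYP-D3(BJ)/def2-SVP in the gas phase.

The items of the forecast can now be taken one at a time. On the barrier: the blind forecast of 45.0 kcal/mol for the barrier in electronic energy above the minimum at the reactant end of the path at ωB97M-V/def2-TZVP//B3LYP-D3(BJ)/def2-SVP in the gas phase came out 47.6 kcal/mol too low. On the bond to nitrogen: the blind forecast of 2.02 Å for C5-N6 at the transition state came out 0.19 Å too short. On the bond between the two carbons: the forecast of 2.25 Å for C5-C8 came out 0.21 Å too short. On the position of the saddle point along the path: the blind forecast that the transition state would be late does not hold: the saddle point is central.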